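How high is the barrier of this step?

`[Pd+:6]([c:4]1cc2c(nc(N)c(c2)C(=O)N)nc1C(C)(C)C)(<-[OH:1][B-:3](O)(O)[c:2]1ccc(F)cc1)<-[P:5](C1CCCCC1)(C1CCCCC1)C1CCCCC1>>[Pd:6](<-[OH:1][B:3](O)O)([c:4]1cc2c(nc(N)c(C(N)=O)c2)nc1C(C)(C)C)(<-[P:5](C1CCCCC1)(C1CCCCC1)C1CCCCC1)[c:2]1ccc(cc1)F`

Pd6 holds P5, the hydroxyl oxygen O1 and C4 of a naphthyridine ring, which has a tert-butyl group beside C4 and amino and carboxamide groups on its far ring. B3 holds O1 and two further hydroxyl groups, and C2 belongs to a fluorophenyl ring. What happens here is an aryl transfer from boron to palladium (a transmetalation). Pd6-C2 forms and C2-B3 breaks. At the start C2 is bound to B3 and already reaches the fourth site on Pd6. P5 belongs to tricyclohexylphosphine. A neural network potential named OrbMol v2 yielded the coordinates and energies.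

The forecaster, shown the drawing alone, took the start as a formally cationic palladium paired with an anionic boronate, held together by the dative link through O1, and judged that much of the approach had already been paid for. What remained, in this reading, was a compact four-membered shift of the aryl group from an electron-rich donor onto a strongly pulling metal, with the para fluorine counting for little. The saddle point was therefore placed low, though not trivially so, as C2 had to rehybridise, B3 had to begin flattening, and the aryl group had to settle opposite a strongly donating phosphine, with crowding from that phosphine and from the tert-butyl group beside C4. For the end, the forecaster reasoned that the collapse of charge separation in the gas phase left a neutral diaryl palladium with a weakly held boric acid, and that weakened oxygen donation only partly offset this gain. A clearly exothermic step followed from that. The transfer was read as fairly early, with the forming bond only a little longer at the saddle point than at the end and the breaking bond moderately stretched.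

The potential approximates ωB97M-V in def2-TZVPD. At the saddle point C2 stands opposite P5, and O1 opposite C4. Pd6-C2 stands at 2.15 Å in the transition structure, against 2.44 Å at the start and 2.05 Å at the end. At the start C2-B3 is 1.64 Å, at the transition state 2.00 Å. The guess of 2.20 Å for the forming bond at the transition state came out 0.05 Å too long. The guess of 1.85 Å for the breaking bond at the saddle point came out 0.15 Å too short. B3-O1 moves from 1.55 Å through 1.48 Å in the transition structure to 1.39 Å. The total of the angles between the oxygens at B3 is 328° at the start, 343° at the saddle point and 360° at the end. Pd6-P5 moves from 2.29 Å through 2.35 Å at the saddle point to 2.42 Å. At the start Pd6-O1 is 2.13 Å, at the saddle point 2.17 Å. Barriers start from the first minimum, in gas-phase electronic energy. This step has a barrier of 9.1 kcal/mol. A single initial conformer stands behind the barrier. For the barrier the guess stood at 9.0 kcal/mol, 0.1 kcal/mol too low. Counted from the start, the final form is 10.7 kcal/mol lower. The profile also gives 19.8 kcal/mol for the reverse step. The forecast of -17.0 kcal/mol for the end minus the start came out 6.3 kcal/mol too low. No further arrangement of the groups round palladium was computed.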